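Which bonds change in `C[C@:9]1(C(F)F)[CH2:1][O:7][C:8]1=O>>C[C:9](C(F)F)=[CH2:1].O=[C:8]=[O:7]`, and how high is the barrier of this step?

Two bonds have to break, C9-C8 and C1-O7. The bonds to be made join atoms that are already bonded: C9-C1 rises to a double bond, and O7-C8 rises to a double bond.

The reactant `C[C@:9]1(C(F)F)[CH2:1][O:7][C:8]1=O` holds a four-membered ring, and these four bonds are all the bonds of that ring: C9 is joined to C1, C1 to O7, O7 to C8, and C8 to C9. Every bond of the ring therefore changes.

The ring atoms are easy to tell apart. C9 is a stereocentre and carries a methyl group and a difluoromethyl group besides its two ring bonds. C1 is a methylene group between C9 and O7. O7 is the ring oxygen, and C8 is the carbonyl carbon, so C8 and O7 belong to an ester group closed into the ring.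

Breaking C9-C8 and C1-O7 divides the ring into two fragments. One holds C8, O7 and the carbonyl oxygen. That fragment is carbon dioxide, `O=[C:8]=[O:7]`, in which C8 bears a double bond to each oxygen. The other holds C9 and C1 and is the alkene `[CH2:1]=[C:9](C)C(F)F`, with C1 as its methylene end. C9 is an alkene carbon in that product and has stopped being a stereocentre.

The methyl group and the difluoromethyl group stay on C9 throughout, and every hydrogen stays on its carbon. The reactant is one neutral molecule, and the products are two neutral molecules.

Energies are electronic, at B3LYP-D3(BJ)/def2-SVP; the barrier is counted from the minimum at the reactant end of the path; each number in a solvent rests on single points at the gas-phase geometries and is set against the gas phase; 0.5 kcal/mol or less counts as about the same.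

The calculation gives this step a barrier of 39.8 kcal/mol in the gas phase.

In the conductor-like model acetonitrile lowers the barrier by 0.7 kcal/mol and toluene lowers it by 0.3 kcal/mol: the second counts as about the same as in the gas phase.

In SMD acetonitrile lowers the barrier by 0.4 kcal/mol and toluene leaves it unchanged to the tenth of a kcal/mol: both count as about the same as in the gas phase.

Which of the two continuum models is used, the conductor-like one or SMD, moves the barrier by no more than 0.5 kcal/mol for either solvent.

Charges are IAO charges.

The labelled atoms are C9, C1, O7 and C8, the atoms of the ring as drawn in the reactant; at them C9-C8 and C1-O7 break, and C9-C1 and O7-C8 rise to double bonds.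

Signs aside, the labelled atoms bear 0.23 e more charge at the transition state than at the reactant end of the path.

Of every 100 steps computed alike whose labelled atoms bear over 0.10 e more charge, signs aside, at the transition state, acetonitrile in the conductor-like model lowers the barrier in 71, leaves it about the same in 20 and raises it in 9: this step is one of the 71 with the lower barrier; in SMD acetonitrile leaves this step's barrier about the same.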